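The bonds that have to be made in `ClC=[C:5]=[O:2].O=[C:9]=[CH:3]F>>O=[C:9]1[O:2]/[C:5](=C\Cl)[C@@H:3]1F` are two, C3-C5 and C9-O2. As drawn, from left to right, this step is a [2+2] cycloaddition of two ketenes to a 4-alkylidene beta-lactone (the diketene type).

Take the chloroketene on the left of the arrow. Its chain runs from a carbon that carries chlorine and one hydrogen, on to C5, and then to O2, with a double bond on each side of C5. C5 is the middle carbon of this ketene and O2 is its oxygen. The chlorine does not sit on C5 itself: it sits on the neighbouring carbon, and that carbon takes no new bond in this step.

Now the fluoroketene. Its chain runs from C3 to C9 and then to an oxygen, again with a double bond on each side of the middle carbon, which here is C9. C3 is the end carbon, and it carries the fluorine and one hydrogen directly. So one halogen stands on a reacting atom, and the other stands next to one.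

Here is what has to happen between the two molecules. C3-C5 forms, joining the fluorine-bearing end of one ketene to the middle carbon of the other. C9-O2 forms, joining the middle carbon of the fluoroketene to the oxygen of the chloroketene. Nothing breaks outright. C3-C9 drops to a single bond, and C5-O2 drops to a single bond. Two double bonds stay as they are: the one from C5 to the chlorine-bearing carbon, and the one from C9 to its own oxygen.

The product is drawn with a four-membered ring. Round that ring the atoms run C9, O2, C5, C3. C9 now bears the carbonyl oxygen and is tied to O2, which makes up the ester link of the lactone. C5 bears the double bond to the chlorine-bearing carbon, and that double bond stands outside the ring. C3 keeps its fluorine and its hydrogen and now has four different neighbours, so it is a stereocentre, drawn with one defined configuration.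

How far a bond has come means the share that it has made of its change in Wiberg bond order between the path's two ends; energies are electronic, at B3LYP-D3(BJ)/def2-SVP, in the gas phase, counted from the complex of the two partners. This step's barrier is 12.2 kcal/mol and its reaction energy -38.6 kcal/mol. At the saddle point C3-C5 measures 1.83 Å (bond order 0.49) and C9-O2 measures 2.73 Å (bond order 0.09). The 251 steps of its class, computed alike, have a median of 33% for how far the two forming bonds have come at the saddle point, and eight of ten lie between 26% and 44%; here it is 30% on the mean: this step lies inside that span. Halved at the median of their reaction energies, -30.8 kcal/mol, these steps show a median of 28% at the saddle points of the more downhill half and of 39% in the other half: in this class the bonds have come less far at the saddle points of the more downhill steps; this step is of the more downhill half. Over 87 classes computed alike the classes' saddle points lie at a median of 27% in the most downhill third of the classes, by their median reaction energies (-107.9 kcal/mol to -31.5 kcal/mol), of 39% in the middle third and of 51% in the third at the uphill end (-9.5 kcal/mol to +39.7 kcal/mol); this step's class, at -30.8 kcal/mol, stands in the middle third; for related steps textbooks know this direction, the more downhill the earlier the saddle point, as the Hammond postulate. In 97 of every 100 steps of this step's class the bond that stands in C3-C5's place is further along at the saddle point than the one in C9-O2's, in 0 the other way round; in 3 the two are level or no call can be made; in this step C3-C5 is the further along.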